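`CC(C)(C)O[C:6]#[C:1][CH2:2][O:9][CH:3]=[CH2:8]`

The ring of six reacting atoms in which the bonds change is C6, C1, C2, O9, C3 and C8 of `CC(C)(C)O[C:6]#[C:1][CH2:2][O:9][CH:3]=[CH2:8]>>CC(C)(C)O[C:6]([CH2:8][CH:3]=[O:9])=[C:1]=[CH2:2]`. As drawn, from left to right, this step is a propargyl Claisen-type [3,3]-sigmatropic rearrangement to an allene. Each side holds one molecule, and the two are isomers. The reactant is an open-chain ether with an unsaturated group on either side of O9. On one side stands the vinyl group, in which C3 is doubly bonded to the methylene end C8. On the other side stands the methylene carbon C2, which carries the alkyne C1-C6. C6 bears a tert-butoxy group through its oxygen, and C3 bears one hydrogen. The product is an allene and an aldehyde in one molecule, with C1 as the central allene carbon, C2 as the methylene end of the allene, and C3 as the aldehyde carbon holding O9. C8-C6 is the new carbon-carbon bond, and it joins the former vinyl end to the carbon bearing the tert-butoxy group. O9-C2 breaks, and the ether link to the methylene carbon is lost. C3-O9 rises to a double bond, as does C2-C1. C8-C3 drops to a single bond, and C1-C6 passes from a triple bond to a double bond. Energies, geometries and harmonic frequencies alike come from B3LYP-D3(BJ)/def2-SVP, gas phase; in this class one molecule becomes another; a reaction energy here is the product side's energy less the reactant side's, taken between the reactant and the product, each at its lowest located minimum. For this step the calculation gives a reaction energy of -24.4 kcal/mol in electronic energy and of -25.5 kcal/mol with zero-point energy: its correction is -1.1 kcal/mol. Zero-point energy is what vibrations hold even at absolute zero; no molecule is gained or lost here, so the correction reflects stiffer or softer vibrations, not more or fewer of them. For the 14,077 computed steps of whatever class in which one molecule becomes another, the largest with 26 non-hydrogen atoms, the median correction is 0.0 kcal/mol, four in five from -0.9 kcal/mol to +1.8 kcal/mol; without a class to go by, the estimate is the electronic reaction energy itself, give or take 1.8 kcal/mol. Counting this class alone, 197 steps give a median correction of -0.9 kcal/mol, four in five between -1.2 kcal/mol and -0.3 kcal/mol; this step's own correction lies inside that range. The finer rule puts the reaction energy with zero-point energy of a further step of the class at its electronic reaction energy less 0.9 kcal/mol, margin 0.6 kcal/mol (how far that range reaches from its median); the two margins come from how far the corrections scatter; the error of the level itself is in neither. This step by the coarser rule: -24.4 kcal/mol unchanged, against -25.5 kcal/mol from the calculation, a gap of 1.1 kcal/mol, inside that rule's margin of 1.8 kcal/mol. By the class's rule the estimate is -24.4 kcal/mol less 0.9 kcal/mol, or -25.3 kcal/mol: a gap of 0.2 kcal/mol to the computed -25.5 kcal/mol, inside that rule's margin of 0.6 kcal/mol; here the class's rule comes nearer.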